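The forecaster had only the structures in front of it: `c1cc(ccc1)-c1scc(CNc2n[c:2](ncc2)[Cl:7])n1.C[S-:3]>>[Cl-:7].N(c1ccn[c:2]([S:3]C)n1)Cc1nc(sc1)-c1ccccc1`. The forecaster reasoned that C2 should be a good electrophilic site. It reasoned that the two ring nitrogens beside C2 would draw electron density from that carbon and would take up negative charge as the sulfur added.

In kind, the step is an attack of an anionic nucleophile on a halogen-bearing aromatic carbon.

As drawn, C2-S3 forms and Cl7-C2 breaks. The rest of the substrate carries no changing bond.

How high should the barrier be? The forecaster argued that the amino group on the ring would work against the attack. It reasoned that this group would donate its lone pair and raise the energy of the anionic adduct. It expected the bare anion to bind strongly to the amine hydrogen and to ring or methylene hydrogens. Part of that binding should be given up as the sulfur moved to C2, and that loss should add to the barrier. On the other side, the forecaster judged the naked thiolate reactive and the gain from spreading charge onto the ring nitrogens large.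

What should the two changing bonds look like at the saddle point? The forecaster reasoned that a soft sulfur nucleophile and a good leaving group would leave no deep intermediate. It pictured a single concerted step with a transition state like the addition adduct. It expected C2-S3 to be longer there than a normal bond of its type. It expected Cl7-C2 to be clearly stretched, with chloride leaving in the same step.

The calculation now takes over. A neural network potential named OrbMol v2 produced the geometries and energies. Gas-phase free energy (298 K, 1 atm, low modes after Grimme) is meant, measured from the partners' complex, unless noted.

How high is the barrier? This step has a barrier of 18.0 kcal/mol; the blind forecast of 14.0 kcal/mol for the barrier turned out 4.0 kcal/mol too low. The path started from a single starting conformer.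

And the energy balance of the step? The substrate and the methanethiolate give the products with a -38.8 kcal/mol reaction energy, between the two end minima, where the products stay together as one complex.

How far have the bonds changed at the transition state? GFN2-xTB provided charges and Wiberg bond orders. The attacking sulfur stands with a C2-S3 separation of 2.54 Å at the saddle, and the forecast of 2.15 Å for C2-S3 ended up 0.39 Å too short. The same structure has C2-S3 with a bond order of 0.27. The product has a C2-S3 length of 1.77 Å at the product end of the path.

Now the bond to chlorine. The reactant has Cl7-C2 of length 1.76 Å in the path's first minimum. The saddle point has Cl7-C2 with a bond order of 0.92 in the transition structure. That structure also has Cl7-C2 measuring 1.77 Å at the saddle point; the forecast of 2.05 Å for Cl7-C2 came out 0.28 Å too long. The potential approximates ωB97M-V with def2-TZVPD. A correction fitted to DFT on related steps lowered the energy of the saddle point by three tenths of a kcal/mol.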